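Reading the two reactants as drawn: each is a three-membered ring of one carbon and two nitrogens, and the ring carbon bears a chlorine and a methylene. The methoxycarbonyloxy member is `COC(=O)OC[C@@:3]1([Cl:5])[N:4]=[N:6]1>>COC(=O)OC[C:3][Cl:5].[N:4]#[N:6]` and the methyl member is `CC[C@@:3]1([Cl:5])[N:4]=[N:6]1>>CC[C:3][Cl:5].[N:4]#[N:6]`. Labels: C3 is the ring carbon, Cl5 its chlorine, N4 and N6 the ring nitrogens, each bonded to C3 and to the other nitrogen. C3-N4 and C3-N6 break in the same step, and N4-N6, a double bond in the ring, ends as the triple bond of the free nitrogen molecule. C3 is left with its chlorine and its methylene.

The one change sits on that methylene: in one member it carries a methoxycarbonyloxy group, attached through oxygen, with a carbonyl and a methoxy beyond; in the other it carries a methyl. That puts the change two bonds out from C3, not on a reacting atom but on the atom next to it. What does a group at that distance do to the barrier? Does it touch C3-N4 and C3-N6 alike, or each in its own way?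

Conventions for these notes: the level is ωB97M-V/def2-TZVP//B3LYP-D3(BJ)/def2-SVP in the gas phase and the energies are given in electronic energy, unless something else is named; a barrier is counted from the reactant at its lowest located minimum. In the calculation, going from the methoxycarbonyloxy member to the methyl member raises the barrier in electronic energy above the reactant at its lowest located minimum at ωB97M-V/def2-TZVP//B3LYP-D3(BJ)/def2-SVP in the gas phase by 3.0 kcal/mol, from 32.0 kcal/mol to 35.0 kcal/mol.

Now the two transition states, one bond at a time. Bond orders are Wiberg bond orders in the IAO basis, at B3LYP-D3(BJ)/def2-SVP. How far has C3-N4 come in each member? The share of its change in bond order that C3-N4 has made at the transition state of the methyl member, 34%, is smaller than that at the transition state of the methoxycarbonyloxy member, 49%. And C3-N6? The share of its change in bond order that C3-N6 has made at the transition state of the methoxycarbonyloxy member, 35%, is smaller than that at the transition state of the methyl member, 47%. Looking at the two bonds as a pair, the two members are about the same in the mean share of their change in bond order that the two breaking bonds have made and the synchronicity, all at the transition state. As for the place of the saddle point on the path, the transition state is central in both members.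

Where does the step end, with the nitrogen molecule gone? The reaction energy in electronic energy between the separate, relaxed molecules of the two sides at ωB97M-V/def2-TZVP//B3LYP-D3(BJ)/def2-SVP in the gas phase for the methyl member, 8.7 kcal/mol, is higher than that for the methoxycarbonyloxy member, 5.4 kcal/mol.

Does the barrier go along with the share of change in C3-N6?

In this pair the lower barrier in electronic energy above the reactant at its lowest located minimum at ωB97M-V/def2-TZVP//B3LYP-D3(BJ)/def2-SVP in the gas phase goes with the smaller share of its change in bond order that C3-N6 has made at the transition state.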